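Bonds to change in `C=[C:7]1[O:6][C:4](=O)[C@@:9]1(C)C(F)(F)F>>C=[C:7]=[O:6].C[C:9](C(F)(F)F)=[C:4]=O`: C9-C7 and C4-O6 break, C9-C4 rises to a double bond, O6-C7 rises to a double bond. As drawn, from left to right, this step is a [2+2] cycloreversion of a 4-alkylidene beta-lactone to two ketenes.

Now the reactant, `C=[C:7]1[O:6][C:4](=O)[C@@:9]1(C)C(F)(F)F`, which has a four-membered ring of three carbons and one oxygen. Walking round it: C7 is bonded to O6 and C9, and outside the ring it carries a methylene group through a carbon-carbon double bond. O6 is the ring oxygen, bridging C7 and C4. C4 is the lactone carbonyl carbon, bonded to O6 and C9, with its own oxygen double-bonded outside the ring. C9 closes the ring between C4 and C7 and is quaternary, bearing a methyl group and a trifluoromethyl group; as drawn, it is a stereocentre.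

The two bonds that break lie opposite each other in the ring: C9-C7 on one side, C4-O6 on the other. Cutting both gives two fragments, and each keeps one of the remaining ring bonds: C7 stays with O6, and C4 stays with C9. The methylene group stays on C7, and the methyl and trifluoromethyl groups stay on C9. What is new in `C=[C:7]=[O:6]` is the double bond from C7 to O6, which gives C7 two double bonds, one to its methylene carbon and one to oxygen. What is new in `C[C:9](=[C:4]=O)C(F)(F)F` is the double bond from C9 to C4, which leaves C4 with two double bonds and C9 with no stereocentre.

The geometries come from B3LYP-D3(BJ)/def2-SVP; the barriers, electronic energies in the gas phase, count from the reactant at its lowest located minimum. The barrier of this step: 53.2 kcal/mol at B3LYP-D3(BJ)/def2-SVP; 54.6 kcal/mol at ωB97M-V/def2-TZVP; the move, +1.4 kcal/mol. The 55 steps of its class computed alike show +2.0 kcal/mol in the median for that change, eight of ten between +0.8 kcal/mol and +3.6 kcal/mol: this step lies inside that span. In eight of ten or more of these steps the class's median, added to the barrier at B3LYP-D3(BJ)/def2-SVP, gave the barrier at ωB97M-V/def2-TZVP to within 1.6 kcal/mol: on a next step of the class computed alike allow for that much. This step's own sum, 55.2 kcal/mol, misses its barrier at ωB97M-V/def2-TZVP by 0.6 kcal/mol: within the allowance; taken as it is, the barrier at B3LYP-D3(BJ)/def2-SVP misses that at ωB97M-V/def2-TZVP by 1.4 kcal/mol; this step is itself among the 55 steps counted.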